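What has to change in `CC[C:9](CC#N)([CH2:4]C)[Se@@:1](C)=[O:2]>>CC/[C:9](CC#N)=[CH:4]/C.C[Se:1][OH:2]`, and what does its barrier come to?

Start with the bonds: H4-O2 has to form, while H4-C4 and C9-Se1 have to break. As drawn, from left to right, this step is a selenoxide syn elimination.

The reactant is a single molecule built around Se1. Se1 carries a methyl group, the oxygen O2 by a double bond, and the carbon C9, and it is drawn as a stereocentre. C9 is a quaternary carbon: besides Se1 it holds two ethyl groups and a cyanomethyl group. C4 is the methylene carbon of one of those ethyl groups. It stands directly next to C9 and bears H4, a second hydrogen and a methyl group.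

Two molecules come out. In the alkene, C4-C9 rises to a double bond. C4 now bears one hydrogen and its methyl group, C9 bears an ethyl group and the cyanomethyl group, and the methyl group on C4 is drawn trans to the ethyl group on C9. The other product holds Se1 with its methyl group and O2, now a hydroxyl oxygen carrying the former H4.

The geometries come from B3LYP-D3(BJ)/def2-SVP; the barriers, electronic energies in the gas phase, count from the reactant at its lowest located minimum. This step's barrier is 19.8 kcal/mol at B3LYP-D3(BJ)/def2-SVP and 21.8 kcal/mol at B3LYP-D3(BJ)/def2-TZVP: it moves by +2.0 kcal/mol. The median move among 151 steps of its class computed alike is +2.6 kcal/mol; the middle eight tenths reach from +1.6 kcal/mol to +3.2 kcal/mol: this step lies inside that span. Take what B3LYP-D3(BJ)/def2-SVP gives for the barrier of a next step computed alike, add the class's median, and the result estimates the B3LYP-D3(BJ)/def2-TZVP barrier within an allowance of 1.0 kcal/mol: of the steps counted, eight of ten or more bear that out. If nothing is added, this step's barrier at B3LYP-D3(BJ)/def2-SVP is 2.0 kcal/mol off the one at B3LYP-D3(BJ)/def2-TZVP; adding the median gives 22.4 kcal/mol and leaves 0.6 kcal/mol: within the allowance. None of the 151 steps counted is this step.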